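Bonds to make and break in `C[C:4]1=[C:5](c2ccccc2F)[CH2:7][C:9](=[O:1])[CH2:8]1>>C[C:4]([C:5](c1ccccc1F)=[CH2:7])=[CH2:8].[C-:9]#[O+:1]`: C7-C9 and C8-C9 break, and no new pair of atoms gets joined. The step drawn here, read from left to right, is a cheletropic loss of carbon monoxide from a cyclic ketone to a diene.

Left side: one molecule, a five-membered cyclic ketone with one double bond in the ring. C9 is the carbonyl carbon, double-bonded to O1, and its two ring bonds run to the methylene carbons C7 and C8. C4 and C5 are the two ends of the ring double bond. C4 carries a methyl group and C5 an ortho-fluorophenyl group, with C7 attached to C5 and C8 attached to C4.

Right side: two molecules. One is carbon monoxide, made of C9 and O1 alone, drawn with a triple bond, a formal negative charge on C9 and a formal positive charge on O1. The other is an open-chain diene whose four-carbon backbone runs C8, C4, C5, C7. C7-C5 rises to a double bond. C4-C8 rises to a double bond. C5-C4 drops to a single bond. C7 and C8 end up as the two methylene ends of the diene, each with an open end where C9 used to be attached.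

A reaction energy here is the product side's energy less the reactant side's, taken between the separate, relaxed molecules of the two sides; throughout this class one molecule becomes two; the geometries, the harmonic frequencies and the energies all come from one level, B3LYP-D3(BJ)/def2-SVP in the gas phase; free energies are for ideal gases at 298.15 K, each species at 1 atm. The electronic reaction energy of this step, 33.3 kcal/mol, becomes 18.8 kcal/mol in free energy: the correction amounts to -14.5 kcal/mol. By itself the entropy term is -12.1 kcal/mol: each of the two products has translation and rotation of its own, where the one reactant had a single share; the rest of the correction, -2.4 kcal/mol, is zero-point energy and thermal enthalpy. Class aside, over 8,144 computed steps in which one molecule becomes two, none larger than 24 non-hydrogen atoms, the correction has a median of -15.1 kcal/mol, and four in five lie between -17.1 kcal/mol and -13.3 kcal/mol; without a class to go by, the estimate is the electronic reaction energy less 15.1 kcal/mol, give or take 2.0 kcal/mol. That margin comes from the steps counted, most of which lose a small molecule, and does not hold for every class: many steps that split a molecule take off about 18 kcal/mol. In this one class 454 steps are counted: median correction -14.8 kcal/mol, four fifths of them between -15.3 kcal/mol and -14.1 kcal/mol; the step told here stands inside that range. The reaction energy in free energy of a further step of this class is estimated by its electronic reaction energy less 14.8 kcal/mol, the margin being 0.7 kcal/mol (how far that range reaches from its median); the margins told here describe the correction's spread, not the reaction energy's accuracy. This step by the coarser rule: 18.2 kcal/mol, against 18.8 kcal/mol from the calculation, a gap of 0.6 kcal/mol, inside that rule's margin of 2.0 kcal/mol. With the class known, 33.3 kcal/mol less 14.8 kcal/mol comes to 18.5 kcal/mol, which leaves 0.3 kcal/mol to the computed 18.8 kcal/mol, inside the class's margin of 0.7 kcal/mol; the nearer estimate is the class's. B3LYP-D3(BJ)/def2-SVP puts this step's electronic reaction energy too high: on the same geometries ωB97M-V/def2-TZVP gives +27.3 kcal/mol.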